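`[CH2:4]=[CH2:8].O=[CH2:1]`

Both reactions use the same alkene, `[CH2:4]=[CH2:8]`, and both redraw the same four atoms. In each, C8-C1 forms, C4-H1 forms and C1-H1 breaks, while C8-C4 drops to a single bond. The reacting atoms make up a ring of four atoms at the saddle point, and the product side is one molecule. The hydrogen member reads `[CH2:4]=[CH2:8].O=[CH2:1]>>O=[CH:1][CH2:8][CH3:4]`, and the methylamino member reads `[CH2:4]=[CH2:8].CN[CH:1]=O>>CN[C:1](=O)[CH2:8][CH3:4]`.

What is changed is the group on C1. In `[CH2:1]=O` this carbon carries a second hydrogen beside H1; in `CN[CH:1]=O` that position is taken by the methylamino group, bound through its nitrogen. The change therefore sits directly on an atom that gives up one bond and receives another. How high is each barrier? Which of the bonds at C1 responds at the saddle point, and what of the bond that does not touch C1?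

On conventions, barriers are counted from the separate reactants, each as the data set optimised it on its own; unless something else is named they are given in electronic energy, in the gas phase, at B3LYP-D3/TZVP. The energies are the RGD1 data set's own, at B3LYP-D3/TZVP; the set assigned each saddle point to its reaction with a trained classifier and reports no path followed from any of them at a DFT level; bond orders and charges are ours, at B3LYP-D3(BJ)/def2-SVP on the data set's geometries. The calculation gives the effect on the barrier directly: from the hydrogen member to the methylamino member the barrier in electronic energy at B3LYP-D3/TZVP in the gas phase (above the separate reactants, each as the data set optimised it on its own) goes up by 28.1 kcal/mol, from 47.0 kcal/mol to 75.1 kcal/mol.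

Whenever the advance of a bond is discussed below, by bond order is meant the Wiberg bond order in the IAO basis, at B3LYP-D3(BJ)/def2-SVP on the data set's geometries. The group stands on C1. The two bonds to ask about are C8-C1 and C1-H1. For the parent case the calculation finds that C8-C1 is further along than C1-H1 at the transition state of the hydrogen member, and that at the transition state of the hydrogen member, C4-H1 is less advanced than C8-C1. For the amide case, at the transition state of the methylamino member, C1-H1 is less advanced than C8-C1, and C8-C1 is further along than C4-H1 at the transition state of the methylamino member. The geometry of the first saddle point shows C4-H1 at 1.62 Å and C8-C1 at 1.79 Å and C1-H1 at 1.25 Å at the transition state of the hydrogen member. That of the second shows C4-H1 at 1.58 Å and C8-C1 at 1.81 Å and C1-H1 at 1.24 Å at the transition state of the methylamino member. Set side by side, the two members are about the same in the C8-C1 distance, the C1-H1 distance, the mean share of their change in bond order that the three forming and breaking bonds have made and the synchronicity, all at the transition state.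

The remaining bond, C4-H1, has neither atom bearing the varied group. Here the calculation gives a difference: C4-H1 at the transition state of the hydrogen member, 1.62 Å, is longer than that bond at the transition state of the methylamino member, 1.58 Å. As to the position of the saddle point between the two sides, the transition state is central in both members.

What of the energy of the product side? According to the calculation, the reaction energy in electronic energy at B3LYP-D3/TZVP in the gas phase (between the molecules of the two sides, each as the data set optimised it on its own) for the hydrogen member, -33.0 kcal/mol, is lower than that for the methylamino member, -28.8 kcal/mol.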